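`COc1ccccc1-[n:8]1[n:3][c:6](C)[o:1][c:5]1=O`

What has to happen to C6-O1 and N8-C5 when `COc1ccccc1-[n:8]1[n:3][c:6](C)[o:1][c:5]1=O>>COc1ccccc1[N-:8][N+:3]#[C:6]C.O=[C:5]=[O:1]` is read from left to right?

The step drawn here, read from left to right, is a loss of carbon dioxide from a 1,3,4-oxadiazol-2(3H)-one to a nitrile imine.

Both of those bonds have to break, and no bond forms between atoms that stand apart in the reactant. Let us begin with the ring as drawn. It has five atoms, running N8, N3, C6, O1, C5 and back to N8, and the reactant carries no formal charges. Cutting C6-O1 and N8-C5 divides this ring into two fragments: one holds N8, N3 and C6 as an open chain, and the other holds C5 and O1.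

Now look at the smaller fragment. C5 carries a doubly bound oxygen outside the ring, and C5-O1 rises to a double bond, which gives C5 two doubly bound oxygens in the product.

In the larger fragment, C6-N3 is drawn double in the ring and stands as a triple bond in the product. C6 bears a methyl group, and its only other neighbour in the product is N3. N3 has a formal positive charge there, and N8 has a formal negative charge. N8 bears a benzene ring, and a methoxy group sits on the ring carbon next to the one bound to N8.

The barriers told here are electronic energies, all at B3LYP-D3(BJ)/def2-SVP; each barrier stands above the reactant at its lowest located minimum; every structure stays as optimised in the gas phase; a solvent model changes the energy alone.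

For this step the calculation gives a barrier of 52.2 kcal/mol in the gas phase and of 48.4 kcal/mol in a conductor-like polarizable continuum model of acetonitrile; that makes a shift of -3.8 kcal/mol.

With 111 steps of this class counted, the median of the shifts is -4.0 kcal/mol, and -5.4 kcal/mol to -2.7 kcal/mol is the span of eight in ten; this step, itself counted, lies within that span.

As for a further step of this class, its barrier in the gas phase less 4.0 kcal/mol stands for the one in the conductor-like model of acetonitrile, the margin being 1.4 kcal/mol (so far does the span reach from its median); such a margin leaves the continuum model's own error aside.

Carried out on this step, the rule gives 52.2 kcal/mol less 4.0 kcal/mol, that is 48.2 kcal/mol; in the conductor-like model of acetonitrile the calculation finds 48.4 kcal/mol, and that leaves 0.2 kcal/mol, inside the margin; with nothing taken off the gap would be 3.8 kcal/mol.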